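I read the drawing before anything else. One reactant is `C=C`, with labels `C=[CH2:9]`. C9 is one carbon of the double bond, and H9 is one of its hydrogens. The other reactant is `CN(O)N=O`, with labels `C[N:8](O)[N:4]=O`. N8 bears a methyl group, a hydroxy group and N4. N4 is double-bonded to an oxygen.

Now the products. In `C[NH:8]O` N8 keeps its methyl and hydroxy groups and bears the former H9. In `C=[CH:9][N:4]=O` C9 bears N4, and the nitroso group sits next to the double bond.

I list the changes. N8-H9 forms. N4-C9 forms. C9-H9 breaks. N8-N4 breaks. The reacting atoms C9, H9, N8 and N4 form a ring of four atoms at the transition state.

What would one say from the structures alone? The forecaster reasoned that the vinylic bond to hydrogen is strong and that stretching it would be the dominant cost. It reasoned that a hydrogen moving across so small a ring could not keep good overlap at every corner, so the barrier should be large. The forecaster thought the nitrogen-nitrogen bond weak, so it should stretch cheaply. The forecaster judged the forming carbon-nitrogen contact hard to compress, so it should stay long at the saddle point. From this it expected nitrogen-nitrogen cleavage to be further along than carbon-nitrogen formation.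

The saddle point and the energies are the RGD1 data set's: electronic energies at B3LYP-D3/TZVP in the gas phase, each side as the set optimised it, each molecule on its own. The set assigned the saddle point to this reaction with a trained classifier and reports no path followed from it at a DFT level. Bond orders (Wiberg, IAO basis) and IAO charges are ours, at B3LYP-D3(BJ)/def2-SVP on the set's geometries.

I want the geometry of the ring. The optimised saddle point has N8-H9 at 1.29 Å and N4-C9 at 2.07 Å and C9-H9 at 1.36 Å and N8-N4 at 1.95 Å at the transition state. For the breaking nitrogen-nitrogen bond, the forecast of 1.85 Å for N8-N4 came out 0.10 Å too short, which counts as a hit. The forecast of 2.05 Å for N4-C9 came out 0.02 Å too short, which counts as a hit.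

How far has each bond come? I take the two heavy-atom bonds as a pair: the forecast that N8-N4 would be further along than N4-C9 at the transition state holds: at the transition state, N8-N4 is further along than N4-C9; by the shares of their change, 60% for N8-N4 and 35% for N4-C9. Next the two bonds to H9: C9-H9 has made 56% of its change in bond order, and N8-H9 has made 46% of its change in bond order. I also set the two breaking bonds side by side: N8-N4 and C9-H9 are about equally far along at the transition state. Over the whole ring, on average the four forming and breaking bonds stand at 49% of their change in bond order at the transition state. That places the saddle point: the transition state is central.

How high is the climb? The calculation finds a barrier above the separate reactants that comes to 61.2 kcal/mol. On that height, the blind forecast of 58.0 kcal/mol for the barrier came out 3.2 kcal/mol too low.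

How do the two sides compare? The products stand at a reaction energy of 10.7 kcal/mol. The way back has a 50.6 kcal/mol reverse barrier above the separate products. A second calculation, at the more reliable ωB97M-V/def2-TZVP//B3LYP-D3(BJ)/def2-SVP and with each molecule at its lowest located minimum, gives this step a forward barrier of 71.0 kcal/mol.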